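Where on the path from these two molecules to their product does the saddle point stand? Here is the step on the board: `C[C:9](C)=[O+:7][O-:1].Fc1ccccc1CC[SH:8]>>C[C:9](C)([O:7][OH:1])[S:8]CCc1ccccc1F`. The step drawn here, read from left to right, is an addition of the S-H bond of a single thiol molecule across a carbonyl oxide, computed in the gas phase. Partner A is `C[C:9](C)=[O+:7][O-:1]`, which bears O1, O7 and C9, and partner B is `Fc1ccccc1CC[SH:8]`, which bears H8 and S8.

Let us read the structures. C9 carries two methyl groups and is double-bonded to O7, which bears a formal positive charge, and O1, on O7, bears the formal negative charge. In partner B, S8 carries H8 and a two-carbon chain. The chain ends in a benzene ring with a fluorine on the carbon next to the chain. Two bonds form, C9-S8 and O1-H8, and one breaks, S8-H8. C9-O7 drops to a single bond. So we have questions for the board. How long are the three reacting bonds at the saddle point? How far has each one come? Do the two bonds to H8 move as one?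

The optimised structure has C9-S8 at 2.63 Å and O1-H8 at 1.58 Å and S8-H8 at 1.45 Å at the transition state. The path opens with S8-H8 measuring 1.37 Å at the reactant end of the path. It ends with C9-S8 measuring 1.87 Å at the product end of the path and O1-H8 measuring 0.98 Å.

To gauge progress we need a definition: the bond orders are of Wiberg's kind, in the IAO basis and the charges are IAO charges, at B3LYP-D3(BJ)/def2-SVP. In the calculation, C9-S8 stands at 27% of its change in bond order at the transition state. For the bonds to H8, O1-H8 stands at 20% of its change in bond order, and S8-H8 stands at 19% of its change in bond order. At the transition state, O1-H8 and S8-H8 are about equally far along. Along the path O1-H8 and S8-H8 change together, and the path has a single stage. On average the three forming and breaking bonds stand at 22% of their change in bond order at the transition state, and this is an early transition state. The remaining bond on our board shows a C9-O7 bond order of 1.37 at the transition state.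

Which partner gives electrons, and which frontier gap is the narrower one? The gap from the HOMO of partner B to the LUMO of partner A at B3LYP-D3(BJ)/def2-SVP, 4.8 eV, is smaller than the gap from the HOMO of partner A to the LUMO of partner B at B3LYP-D3(BJ)/def2-SVP, 5.5 eV. The sulfur shows -0.12 e on S8 at the reactant end of the path, then -0.08 e on S8 at the transition state. The migrating hydrogen shows 0.10 e on H8 at the reactant end of the path, then 0.14 e on H8 at the transition state.

Now we turn to energies, and here the level is ωB97M-V/def2-TZVP//B3LYP-D3(BJ)/def2-SVP in the gas phase, energies are told in electronic energy and a barrier is measured from the separated molecules, save where something else is named. What does it cost to bend each partner into shape? The electronic distortion energy of partner B at B3LYP-D3(BJ)/def2-SVP in the gas phase, 5.1 kcal/mol, is smaller than that of partner A, 10.4 kcal/mol. Once bent, the pair has an electronic interaction energy of -24.7 kcal/mol between the two distorted partners at the transition state at B3LYP-D3(BJ)/def2-SVP in the gas phase.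

How high is the step? The calculation assigns it a -2.9 kcal/mol barrier above the separated molecules, in electronic energy at ωB97M-V/def2-TZVP//B3LYP-D3(BJ)/def2-SVP in the gas phase and a 5.0 kcal/mol barrier above the complex of the two partners, in electronic energy at ωB97M-V/def2-TZVP//B3LYP-D3(BJ)/def2-SVP in the gas phase. Counted from the separated molecules this barrier is negative: the two first bind to a complex 7.9 kcal/mol below them, and the saddle point still lies below where they started.

Where does the step end? It finishes with a reaction energy of -43.3 kcal/mol between the separate, relaxed molecules of the two sides, in electronic energy at ωB97M-V/def2-TZVP//B3LYP-D3(BJ)/def2-SVP in the gas phase.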